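A: Read the drawn step from the left: `O=[S:3]1(=O)[CH2:10][CH:9]=[CH:5][CH:6]=[C:1](c2ccoc2)[CH2:8]1>>O=[S:3]=O.c1cc([C:1](/[CH:6]=[CH:5]\[CH:9]=[CH2:10])=[CH2:8])co1`. S3 bears two oxygens and is bonded to the methylene ends C8 and C10. C1, next to C8, carries the furan ring. The sulfone ring has seven members.

B: What must change?

A: C8-S3 and C10-S3 break. C1-C8, C10-C9 and C5-C6 each rise to a double bond, while C9-C5 and C6-C1 drop to single bonds.

B: As drawn, from left to right, this step is a cheletropic loss of sulfur dioxide from a 2,7-dihydrothiepine 1,1-dioxide to a hexa-1,3,5-triene whose middle double bond is cis along the chain.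

A: From the structures one would expect sulfur dioxide to be an excellent leaving fragment and the carbon-sulfur bonds of the sulfone to be weak. The forecaster reasoned that the furan ring would help the barrier through conjugation with the forming C1-C8 double bond.

B: And the energy of the whole step?

A: The forecaster reasoned that pi bonds and extra sulfur-oxygen bond order would fail to repay the lost sigma bonds, and it thought the conjugated triene would soften the cost.

B: Now the calculation. How high is the saddle point?

A: Barriers are counted from the reactant at its lowest located minimum; unless something else is named they are given in electronic energy, in the gas phase, at ωB97M-V/def2-TZVP//B3LYP-D3(BJ)/def2-SVP. The calculation arrives at a barrier of 37.3 kcal/mol in electronic energy above the reactant at its lowest located minimum at ωB97M-V/def2-TZVP//B3LYP-D3(BJ)/def2-SVP in the gas phase. The blind forecast of 29.0 kcal/mol for the barrier in electronic energy above the reactant at its lowest located minimum at ωB97M-V/def2-TZVP//B3LYP-D3(BJ)/def2-SVP in the gas phase came out 8.3 kcal/mol too low.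

B: Take the kinds of energy one at a time.

A: With zero-point energy the step has a barrier of 34.7 kcal/mol in electronic energy with zero-point energy above the reactant at its lowest located minimum at ωB97M-V/def2-TZVP//B3LYP-D3(BJ)/def2-SVP in the gas phase. Enthalpy brings a barrier of 35.2 kcal/mol in enthalpy above the reactant at its lowest located minimum at ωB97M-V/def2-TZVP//B3LYP-D3(BJ)/def2-SVP in the gas phase. Free energy brings a barrier of 33.2 kcal/mol in free energy (harmonic, 1 M) above the reactant at its lowest located minimum at ωB97M-V/def2-TZVP//B3LYP-D3(BJ)/def2-SVP in the gas phase.

B: And the low modes?

A: Grimme's treatment places each vibration's entropy between that of a harmonic oscillator and that of a free rotor, closer to the rotor the softer the vibration, while zero-point energy and enthalpy stay harmonic. So treated, the step has a barrier of 33.8 kcal/mol in free energy (low modes after Grimme, 1 M) above the reactant at its lowest located minimum at ωB97M-V/def2-TZVP//B3LYP-D3(BJ)/def2-SVP in the gas phase.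

B: Same geometries, other levels?

A: The barrier in electronic energy above the reactant at its lowest located minimum in the gas phase, always with the saddle point and the minima on both sides as optimised at B3LYP-D3(BJ)/def2-SVP, comes to 20.4 kcal/mol at B3LYP-D3(BJ)/def2-SVP, 21.3 kcal/mol at B3LYP/6-31G(d), 22.4 kcal/mol at B3LYP-D3(BJ)/6-31G(d), 30.8 kcal/mol at ωB97X-D/def2-SVP and 37.3 kcal/mol at ωB97M-V/def2-TZVP.

B: Set one against the geometry's own level.

A: On the same basis, going from B3LYP-D3(BJ)/def2-SVP to ωB97X-D/def2-SVP//B3LYP-D3(BJ)/def2-SVP, in electronic energy in the gas phase, raises the barrier, counted from the reactant at its lowest located minimum, by 10.4 kcal/mol.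

B: And a continuum around the molecule?

A: With acetonitrile, going from the gas phase to the SMD (solvation model based on density) continuum model of acetonitrile at B3LYP-D3(BJ)/def2-SVP, in electronic energy, moves the barrier, counted from the reactant at its lowest located minimum, by 0.2 kcal/mol, which counts as about the same.

B: Where does the step lead?

A: The calculation ends on a reaction energy of 21.6 kcal/mol in electronic energy between the minima at the two ends of the path at ωB97M-V/def2-TZVP//B3LYP-D3(BJ)/def2-SVP in the gas phase. The blind forecast of 6.0 kcal/mol for the reaction energy in electronic energy between the separate, relaxed molecules of the two sides at ωB97M-V/def2-TZVP//B3LYP-D3(BJ)/def2-SVP in the gas phase came out 17.0 kcal/mol too low.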